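Start with what the drawings show. The first partner, `[CH:5]#[N+:2][O-:6]`, is a short chain of three heavy atoms: C5 carries one hydrogen, N2 in the middle bears the formal positive charge, and O6 at the other end bears the formal negative charge. The second partner, `COC(=O)[C:3]#[C:9]C(F)(F)F`, is an alkyne with a group on each end. C3 carries the methyl ester group and C9 carries the trifluoromethyl group. The product, `COC(=O)[c:3]1[cH:5][n:2][o:6][c:9]1C(F)(F)F`, is a ring of five atoms in which C5 is joined to C3 and O6 is joined to C9. The ester carbon of the alkyne therefore ends up next to the ring carbon that keeps its hydrogen, and the trifluoromethyl group sits on the ring carbon next to oxygen.

The bookkeeping is brief. C5-C3 forms and O6-C9 forms, and these two new bonds close the ring. In the drawings the triple bonds C3-C9 and C5-N2 each drop to a double bond of the ring. At the transition state the reacting atoms C5, N2, O6, C9 and C3 make up a ring of five atoms.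

Several things are open for a chemist who wants to picture this event. How high is the climb? Where on the way does the top come? How does each of the two new bonds stand at the beginning and at the end of the stretch in which bonding changes? Does the path show any halt between the closing of one bond and the other?

Two conventions are needed to follow the numbers. For the energies, barriers are counted from the complex of the two partners; unless something else is named they are given in electronic energy, in the gas phase, at B3LYP-D3(BJ)/def2-SVP. For the bonding, the charges are IAO charges and the bond orders are of Wiberg's kind, in the IAO basis.

Now walk along the path from the reactant end, with an eye on the two gaps that must close, one at the ester end of the alkyne and one at the trifluoromethyl end. In the calculation, at 1% of the stretch of the path in which the bonds change the electronic energy at B3LYP-D3(BJ)/def2-SVP in the gas phase is 10.2 kcal/mol above the complex of the two partners, with C5-C3 at 2.55 Å (bond order 0.07), O6-C9 at 2.53 Å (0.06).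

The next thing to look for is the top. According to the computed path, the transition state comes at 24% of the stretch of the path in which the bonds change, and judged by how far the bond changes have come, the transition state is early. The climb itself comes out as a barrier in electronic energy above the complex of the two partners at B3LYP-D3(BJ)/def2-SVP in the gas phase that comes to 14.0 kcal/mol. Energies taken on the same geometries with the second method show a barrier in electronic energy above the complex of the two partners at ωB97M-V/def2-TZVP//B3LYP-D3(BJ)/def2-SVP in the gas phase that comes to 15.0 kcal/mol.

How do the two new bonds progress beyond the top? For the carbon-carbon contact, C5-C3 reaches half of its change at 44% of the stretch of the path in which the bonds change. For the oxygen-carbon contact, O6-C9 reaches half of its change at 58% of that stretch. As for a halt on the way, the path has a single stage.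

What remains is the product end, where the ring atoms stand at bonding distance and the question is what the ring closure has paid back in energy. There, at 97% of the stretch of the path in which the bonds change the electronic energy at B3LYP-D3(BJ)/def2-SVP in the gas phase is 57.8 kcal/mol below the complex of the two partners, with C5-C3 at 1.46 Å (bond order 1.17), O6-C9 at 1.46 Å (1.07).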